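In `CC(C(N)N)[C:5](C)=[O:6].[H][H]>>CC(C(N)N)[CH:5](C)[OH:6]`, the bonds C5-Ha and O6-Hb have to be made and the bond Hb-Ha has to be broken. Its class: steps of two public data sets, computed anew, in which bonds between the same elements form, break and change their order in the same pattern.

One partner, `C[C:5](=[O:6])C(C)C(N)N`, is an open-chain ketone whose carbonyl group joins C5 to O6. Beyond O6, C5 carries two carbon substituents. One of them is a methyl group. The other is a branched carbon that bears one hydrogen, a second methyl group and a further carbon, and that further carbon bears one hydrogen and two amino groups. O6 is bonded to C5 alone. The other partner, `[H][H]`, is molecular hydrogen: the two atoms Hb and Ha, joined to each other by a single bond and to nothing else. Neither molecule carries a formal charge.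

Four atoms are involved in the changes, two from each partner. Hb-Ha breaks, and its two atoms take separate places in the same step: Ha on the carbonyl carbon C5, Hb on the carbonyl oxygen O6. C5-O6 drops to a single bond. At the saddle point, C5, O6, Hb and Ha make up a ring of four atoms. The methyl groups, the branched carbon and the two amino groups keep all their bonds as drawn.

The product, `C[CH:5]([OH:6])C(C)C(N)N`, is a secondary alcohol: C5 now bears Ha and a hydroxyl group in place of the carbonyl group, and O6 now bears Hb.

The geometries come from B3LYP-D3(BJ)/def2-SVP; the barriers, electronic energies in the gas phase, count from the separated molecules. This step's barrier reads 72.3 kcal/mol at B3LYP/def2-SVP and 69.2 kcal/mol at B3LYP-D3(BJ)/def2-SVP, a move by -3.1 kcal/mol. The 44 steps of its class computed alike show -2.2 kcal/mol in the median for that change, eight of ten between -2.7 kcal/mol and -1.7 kcal/mol: this step lies under the lower end of that span. In eight of ten or more of these steps the class's median, added to the barrier at B3LYP/def2-SVP, gave the barrier at B3LYP-D3(BJ)/def2-SVP to within 0.5 kcal/mol: on a next step of the class computed alike allow for that much. On this step itself 72.3 kcal/mol with the median added gives 70.1 kcal/mol, 0.9 kcal/mol from the 69.2 kcal/mol at B3LYP-D3(BJ)/def2-SVP: outside that allowance; with nothing added the two barriers lie 3.1 kcal/mol apart; this step is itself among the 44 steps counted.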